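Read as drawn, the two reactants share one ring and differ in one group. Each is a five-membered ring of one oxygen, one sulfur, one nitrogen and two carbons, with a carbonyl oxygen on one ring carbon and an aryl group on the other. In the 2-chlorophenyl member, `O=c1oc(-c2ccccc2Cl)ns1`, the chlorine stands ortho on the aryl ring. In the 4-(methoxycarbonyl)phenyl member, `COC(=O)c1ccc(-c2nsc(=O)o2)cc1`, an ester group stands para on that ring. The reaction of the 2-chlorophenyl member, written with its labels, is `O=[c:6]1[o:1][c:9](-c2ccccc2Cl)[n:3][s:2]1>>O=[C:6]=[O:1].Clc1ccccc1[C:9]#[N+:3][S-:2]`. Two bonds break, C9-O1 and S2-C6, and carbon dioxide leaves. The varied group sits on C9, one end of the breaking bond C9-O1. The other breaking bond, S2-C6, stands across the ring from that carbon: N3 lies between C9 and S2, and O1 lies between C9 and C6.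

The forecaster reasoned that a flat aryl ring in the ester member would conjugate with the developing dipole and that the para ester would extend this delocalization. The forecaster thought that the ortho chlorine would twist its aryl ring out of the plane of the heterocycle and weaken that conjugation. The forecaster judged that this loss would outweigh the relief around the chlorine as C9-O1 lengthened. The forecaster concluded that the ester member would have the lower barrier by a slight margin.

Energies are given in electronic energy at ωB97M-V/def2-TZVP//B3LYP-D3(BJ)/def2-SVP in the gas phase, unless something else is named, and a barrier is counted from the reactant at its lowest located minimum. As to the direction of the effect, the blind forecast that the 4-(methoxycarbonyl)phenyl member would have the lower barrier does not hold: the barrier in electronic energy above the reactant at its lowest located minimum at ωB97M-V/def2-TZVP//B3LYP-D3(BJ)/def2-SVP in the gas phase for the 4-(methoxycarbonyl)phenyl member, 42.1 kcal/mol, is higher than that for the 2-chlorophenyl member, 38.3 kcal/mol. The barrier in electronic energy above the reactant at its lowest located minimum at ωB97M-V/def2-TZVP//B3LYP-D3(BJ)/def2-SVP in the gas phase of the 4-(methoxycarbonyl)phenyl member lies 3.8 kcal/mol above that of the 2-chlorophenyl member. The blind forecast of 1.2 kcal/mol for the gap by which the 4-(methoxycarbonyl)phenyl member would lie below the other, both barriers taken in electronic energy above the reactant at its lowest located minimum at ωB97M-V/def2-TZVP//B3LYP-D3(BJ)/def2-SVP in the gas phase, came out 5.0 kcal/mol too large.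

The transition states come next, and the question starts at the carbon that carries the varied group. The bond orders are of Wiberg's kind, in the IAO basis, at B3LYP-D3(BJ)/def2-SVP. The optimised structures have lengths of 2.04 Å for C9-O1 and 2.17 Å for S2-C6 at the transition state of the 2-chlorophenyl member, and for the other aryl group they have lengths of 2.04 Å for C9-O1 and 2.21 Å for S2-C6 at the transition state of the 4-(methoxycarbonyl)phenyl member. The two members are about the same in the C9-O1 distance, the mean share of their change in bond order that the two breaking bonds have made and the synchronicity, all at the transition state. At the sulfur end of the ring, S2-C6 at the transition state of the 2-chlorophenyl member, 2.17 Å, is shorter than that bond at the transition state of the 4-(methoxycarbonyl)phenyl member, 2.21 Å.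

Each member's two breaking bonds can then be set against each other. At the transition state of the 2-chlorophenyl member, C9-O1 is further along than S2-C6, and C9-O1 is further along than S2-C6 at the transition state of the 4-(methoxycarbonyl)phenyl member. On the position along the path, the transition state is late in both members.

The step ends at carbon dioxide and an aryl species in which C9 is triple-bonded to N3, drawn as `[S-][N+]#Cc1ccccc1Cl` for the chlorine-bearing aryl group and `COC(=O)c1ccc(C#[N+][S-])cc1` for the ester-bearing one. For these two end points, the reaction energy in electronic energy between the separate, relaxed molecules of the two sides at ωB97M-V/def2-TZVP//B3LYP-D3(BJ)/def2-SVP in the gas phase for the 4-(methoxycarbonyl)phenyl member, 22.1 kcal/mol, is higher than that for the 2-chlorophenyl member, 17.9 kcal/mol.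

For the method that supplied the geometries, the barrier in electronic energy above the reactant at its lowest located minimum at B3LYP-D3(BJ)/def2-SVP in the gas phase for the 4-(methoxycarbonyl)phenyl member, 34.1 kcal/mol, is higher than that for the 2-chlorophenyl member, 31.0 kcal/mol.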